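`C[SiH:3](C)[O:4]/[CH:9]=[CH:8]\[C:7](C(F)F)=[O:5]`

O5-Si3 has to form and O4-Si3 has to break: find both bonds in the reaction as drawn, `C[SiH:3](C)[O:4]/[CH:9]=[CH:8]\[C:7](C(F)F)=[O:5]>>C[SiH:3](C)[O:5]/[C:7](C(F)F)=[CH:8]\[CH:9]=[O:4]`. The step drawn here, read from left to right, is a 1,5-shift of a silyl group between the two oxygens of a silyl enol ether of a 1,3-dicarbonyl compound.

What do you have on the left? Read the molecule from the silicon end. Si3 carries two methyl groups and a hydrogen, and its fourth bond goes to O4. O4 is joined by a single bond to C9, a carbon that bears one hydrogen. C9 has a double bond to C8, which also bears one hydrogen. C8 is joined by a single bond to C7, and C7 is a ketone carbon: it has a double bond to O5 and carries a difluoromethyl group. You can therefore read a chain of five atoms, O4, C9, C8, C7 and O5, with an oxygen at each end and the silyl group bonded to O4.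

What has to change inside that chain while the silyl group passes from one oxygen to the other? Take its four bonds in turn, starting from the ketone end. O5-C7 drops to a single bond. C7-C8 rises to a double bond. C8-C9 drops to a single bond. C9-O4 rises to a double bond.

What is new on the right, in `C[SiH:3](C)[O:5]/[C:7](=[CH:8]\[CH:9]=[O:4])C(F)F`? Si3 now bears O5, with its two methyl groups and its hydrogen still in place. C7 now bears O5 through a single bond, along with the difluoromethyl group, and has its double bond to C8. C9 is now an aldehyde carbon, with its one hydrogen and with O4 as its carbonyl oxygen.

Gas phase, electronic energies, barriers from the reactant at its lowest located minimum; the geometries come from B3LYP-D3(BJ)/def2-SVP. Between B3LYP/def2-SVP and B3LYP-D3(BJ)/def2-SVP this step's barrier moves by -0.6 kcal/mol: from 10.2 kcal/mol to 9.6 kcal/mol. For that change the class's median is -0.3 kcal/mol over 96 steps computed alike; eight of ten lie between -0.8 kcal/mol and +0.4 kcal/mol; this step lies inside that span. The class's median move, -0.3 kcal/mol, is small: what counts on a next step of this class computed alike is the allowance: the barrier at B3LYP/def2-SVP with the median added came within 0.7 kcal/mol of the barrier at B3LYP-D3(BJ)/def2-SVP in eight of ten or more of these steps. For this step the sum is 9.9 kcal/mol and the barrier at B3LYP-D3(BJ)/def2-SVP 9.6 kcal/mol: 0.3 kcal/mol apart, within the allowance; taken as it is, the barrier at B3LYP/def2-SVP misses that at B3LYP-D3(BJ)/def2-SVP by 0.6 kcal/mol; this step is one of the 96 steps counted.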